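`C[CH2:8][OH:5].Brc1ccc([N:9]=[CH2:4])cc1>>C[CH:8]=[O:5].Brc1ccc([NH:9][CH3:4])cc1`

`C[CH2:8][OH:5].CC(C)[N:9]=[CH2:4]>>C[CH:8]=[O:5].CC(C)[NH:9][CH3:4]`

The pair shown is made of two reactions of a single class: from left to right as drawn, an uncatalysed transfer of two hydrogens from an alcohol to an imine each time.

One change between the two structures: the group on N9, 4-bromophenyl in the 4-bromophenyl member, isopropyl in the isopropyl member. Left-hand side, each member: ethanol, with H8 on C8 and H5 on O5, plus an imine whose C4 is a methylene end double-bonded to N9. Right-hand side, each member: acetaldehyde plus a secondary amine, with the former H5 on N9 and C4 now a methyl carbon carrying the former H8.

Bond bookkeeping, written once for both members: H8-C4 and H5-N9 are new on the right-hand side; H8-C8 and O5-H5 are gone. C8-O5 is single on the left and double on the right. C4-N9 is double on the left and single on the right.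

Where the group sits: on N9 on both sides, directly on an atom whose bonds change, and next to C4. In the 4-bromophenyl member, N9 is bonded to a ring carbon, and the bromine stands further off, on the ring carbon opposite. In the isopropyl member, N9 is bonded to the group's central carbon, which carries two methyl groups. C8 and O5 belong to the other molecule on each side, apart from the group.

A difference of 1.0 kcal/mol or less is too close to call; above that, the lower reaction energy is the more negative or less positive one; the same structures, optimised at B3LYP-D3(BJ)/def2-SVP, are used for both kinds of energy, and the harmonic frequencies come from that level; neither the level nor the medium changes: each number is a reaction energy at B3LYP-D3(BJ)/def2-SVP in the gas phase; either member's reaction energy is a difference between the separate, relaxed molecules of the two sides: right-hand side less left-hand side; a molecule's zero-point-corrected energy takes in, beside the electronic energy, the energy that its harmonic vibrations keep at absolute zero.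

The 4-bromophenyl member has a reaction energy of -14.9 kcal/mol in electronic energy, the isopropyl member one of -9.2 kcal/mol: a difference of 5.7 kcal/mol, and the 4-bromophenyl member lies lower.

For the reaction energy in the zero-point-corrected energy the calculation returns -15.5 kcal/mol for the 4-bromophenyl member and -9.5 kcal/mol for the isopropyl member, so that the 4-bromophenyl member lies 6.0 kcal/mol lower.

Subtracting the 4-bromophenyl member's reaction energy from the isopropyl member's gives the energy of a formal exchange: the isopropyl member's reaction forwards, the 4-bromophenyl member's backwards.

On going from electronic energy to the zero-point-corrected energy the reaction energy of the 4-bromophenyl member shifts by -0.6 kcal/mol, the one of the isopropyl member by -0.3 kcal/mol; that takes the difference from +5.7 kcal/mol to +6.0 kcal/mol: a change of 0.3 kcal/mol.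

The count for this class covers 133 pairs built from 123 reactions: signs aside, the median is 0.3 kcal/mol for a reaction energy's shift and 0.2 kcal/mol for a difference's change, and 0.3 kcal/mol bounds the change in eight pairs out of ten; 91 pairs can be ranked in electronic energy, and in the zero-point-corrected energy the ranking is unchanged in 90, reversed in none and lost, as too close, in 1; this pair was itself counted.

On a further pair from this class, take the difference as it stands in electronic energy and use that value in the zero-point-corrected energy: eight pairs out of ten stay within 0.3 kcal/mol; of the 91 ranked pairs the ranking survives in 90; the 0.2 kcal/mol of a difference compares with 0.3 kcal/mol for a reaction energy on its own: larger, though not double; agreement between the two settings is counted; the accuracy of the harmonic treatment is a separate matter.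

For this pair the rule is off by 0.3 kcal/mol, a miss within the 0.3 kcal/mol that covers eight pairs in ten; the ranking is the same both times: the 4-bromophenyl member lies lower in electronic energy and in the zero-point-corrected energy.

How often such an estimate holds was counted on some computed cases of the class; for further cases it may hold less often.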